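`CC(C)(C)[S@:1](=[O:6])[S:4][CH2:3]c1cc(F)cc(F)c1>>CC(C)(C)[S:1][OH:6].Fc1cc(F)cc([CH:3]=[S:4])c1`

`COC[CH2:3][S:4][S@:1](C(C)(C)C)=[O:6]>>COC[CH:3]=[S:4].CC(C)(C)[S:1][OH:6]`

The two reactions shown share their class: either one, taken from left to right as drawn, is a syn elimination of a thiosulfinate over five centres, giving a thiocarbonyl compound and a sulfenic acid.

The single change between the two structures is the group on C3: the 3,5-difluorophenyl member carries a 3,5-difluorophenyl ring there, the methoxymethyl member a methoxymethyl group. The left-hand side of each reaction is one thiosulfinate molecule, in which C3 bears H3 and is bonded to S4, S4 is bonded to S1, and S1 bears a tert-butyl group and a double bond to O6. The right-hand side of each reaction is two separate molecules: a thiocarbonyl compound with a double bond between C3 and S4, and a sulfenic acid in which S1 bears the tert-butyl group and a single bond to O6, and O6 bears the former H3. The H3-O6 bond is new on the right-hand side. The H3-C3 and S4-S1 bonds are gone. C3-S4 rises to a double bond, and S1-O6 drops to a single bond. The changed group stands directly on C3, an atom whose bonds change, on both sides of the arrow. On the right-hand side it belongs to the thiocarbonyl compound, and the sulfenic acid is the same molecule in both reactions. In the methoxymethyl member a methylene carbon joins C3 to the ether oxygen. In the 3,5-difluorophenyl member a ring carbon is the atom bonded to C3, and the two fluorine atoms sit on the ring positions meta to it.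

At neither level is a structure relaxed again: reactants and products stand as optimised at B3LYP-D3(BJ)/def2-SVP; one definition serves both members: right-hand side less left-hand side, taken between the separate, relaxed molecules of the two sides; the four reaction energies are electronic energies, computed for the gas phase; which member has the lower, that is the more negative, reaction energy is said only for differences above 1.0 kcal/mol.

For the reaction energy at M06-2X/def2-TZVP the calculation returns 17.6 kcal/mol for the 3,5-difluorophenyl member and 22.7 kcal/mol for the methoxymethyl member: the 3,5-difluorophenyl member is lower in reaction energy by 5.1 kcal/mol.

The 3,5-difluorophenyl member has a reaction energy of 19.6 kcal/mol at ωB97M-V/def2-TZVP, the methoxymethyl member one of 24.1 kcal/mol: the 3,5-difluorophenyl member is lower in reaction energy by 4.5 kcal/mol.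

Subtracting the 3,5-difluorophenyl member's reaction energy from the methoxymethyl member's gives the energy of a formal exchange: the methoxymethyl member's reaction forwards, the 3,5-difluorophenyl member's backwards.

The 3,5-difluorophenyl member's reaction energy shifts by +2.0 kcal/mol between M06-2X/def2-TZVP and ωB97M-V/def2-TZVP; the methoxymethyl member's shifts by +1.4 kcal/mol; the difference between the two changes by 0.6 kcal/mol, from +5.1 kcal/mol to +4.5 kcal/mol.

The count for this class covers 82 pairs built from 64 reactions: one reaction energy shifts by 1.5 kcal/mol and a pair's difference by 0.3 kcal/mol (median sizes); in eight pairs out of ten the difference changes by 0.7 kcal/mol at most; ranking is possible at M06-2X/def2-TZVP for 60 pairs: at ωB97M-V/def2-TZVP the ranking comes out the same in 54, opposite in none, too close to call in 6; this pair was itself counted for the class.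

If a pair is a new one of this class, the difference at M06-2X/def2-TZVP serves as the estimate at ωB97M-V/def2-TZVP, to within 0.7 kcal/mol eight times out of ten; of the 60 ranked pairs the ranking survives in 54; for a single reaction energy the median shift is 1.5 kcal/mol: at least twice a difference's 0.3 kcal/mol; what is measured is the change of level, not the error of either level.

For this pair the rule is off by 0.6 kcal/mol, a miss within the 0.7 kcal/mol that covers eight pairs in ten; the 3,5-difluorophenyl member stays the lower member, at M06-2X/def2-TZVP and at ωB97M-V/def2-TZVP.

How often such an estimate holds was counted on some computed cases of the class; for further cases it may hold less often.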